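Start with the groups on the reacting atoms, as drawn in `C[CH:3](C)[N+:2](N)(N)/C=[C-:1]/N>>C[CH:3](C)/[C:1](N)=C\[N:2](N)N`. N2 carries the formal plus charge, two amino groups, the isopropyl group through C3, and the carbon that leads to C1. C3 is the middle carbon of that isopropyl group, with two methyl groups and one hydrogen on it. C1 carries the formal minus charge and an amino group, and it is double-bonded to the carbon next to N2. One carbon therefore lies between N2 and C1.

On the product side, C3 sits on C1, next to the amino group, while N2 keeps its two amino groups and stays on the carbon next to it. Neither formal charge remains. So C3-C1 forms and C3-N2 breaks in the same step: the isopropyl group travels from nitrogen to carbon.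

As somebody who has to plan around such a number, I have two questions. How high is the barrier to this migration? And how far does that figure differ when the same structures are taken to other levels?

The saddle point and the minima on both sides were optimised at B3LYP-D3(BJ)/def2-SVP, and every other level is a single point on those geometries. The level is B3LYP-D3(BJ)/def2-SVP in the gas phase and the energies are given in electronic energy, unless something else is named; a barrier is counted from the minimum at the reactant end of the path.

The differences come ahead of the barriers themselves. Take the single points one at a time. For this migration of the isopropyl group, going from B3LYP-D3(BJ)/def2-SVP to B3LYP/def2-SVP//B3LYP-D3(BJ)/def2-SVP, in electronic energy in the gas phase, moves the barrier, counted from the minimum at the reactant end of the path, by 0.2 kcal/mol, which counts as about the same. For this same step, going from B3LYP-D3(BJ)/def2-SVP to M06-2X/def2-TZVP//B3LYP-D3(BJ)/def2-SVP, in electronic energy in the gas phase, raises the barrier, counted from the minimum at the reactant end of the path, by 7.2 kcal/mol. Over the same set of structures, going from B3LYP-D3(BJ)/def2-SVP to ωB97M-V/def2-TZVP//B3LYP-D3(BJ)/def2-SVP, in electronic energy in the gas phase, raises the barrier, counted from the minimum at the reactant end of the path, by 7.5 kcal/mol.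

What, then, are the barriers themselves? The passage of C3 from N2 to C1 has a barrier of 39.4 kcal/mol in electronic energy above the minimum at the reactant end of the path at B3LYP-D3(BJ)/def2-SVP in the gas phase. Next comes a barrier of 39.3 kcal/mol in electronic energy above the minimum at the reactant end of the path at B3LYP/def2-SVP//B3LYP-D3(BJ)/def2-SVP in the gas phase. The third figure for this step is a barrier of 46.7 kcal/mol in electronic energy above the minimum at the reactant end of the path at M06-2X/def2-TZVP//B3LYP-D3(BJ)/def2-SVP in the gas phase. The fourth is a barrier of 46.9 kcal/mol in electronic energy above the minimum at the reactant end of the path at ωB97M-V/def2-TZVP//B3LYP-D3(BJ)/def2-SVP in the gas phase.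

And how far apart do the two ends of the path lie, with the charged reactant on one side and the uncharged product on the other? The calculation arrives at a reaction energy in electronic energy between the minima at the two ends of the path at B3LYP-D3(BJ)/def2-SVP in the gas phase that comes to -50.5 kcal/mol. Beside it stands a reaction energy in electronic energy between the minima at the two ends of the path at B3LYP/def2-SVP//B3LYP-D3(BJ)/def2-SVP in the gas phase that comes to -51.5 kcal/mol. The third entry is a reaction energy in electronic energy between the minima at the two ends of the path at M06-2X/def2-TZVP//B3LYP-D3(BJ)/def2-SVP in the gas phase that comes to -51.0 kcal/mol. The fourth is a reaction energy in electronic energy between the minima at the two ends of the path at ωB97M-V/def2-TZVP//B3LYP-D3(BJ)/def2-SVP in the gas phase that comes to -50.6 kcal/mol.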